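`[Pd+:3](<-[P:6](C1CCCCC1)(c1c(-c2c(OC)cccc2OC)cccc1)C1CCCCC1)(<-[OH:5][B-:2](O)(O)[c:4]1sccc1)[c:1]1ccc(C(NCOC)=O)[nH]1`

On both sides of the step, Pd3 holds its pyrrolyl group through C1 and its phosphine through P6, and O5 stands between Pd3 and B2. The change is drawn as `[Pd+:3](<-[P:6](C1CCCCC1)(c1c(-c2c(OC)cccc2OC)cccc1)C1CCCCC1)(<-[OH:5][B-:2](O)(O)[c:4]1sccc1)[c:1]1ccc(C(NCOC)=O)[nH]1>>[Pd:3](<-[OH:5][B:2](O)O)(<-[P:6](c1c(cccc1)-c1c(OC)cccc1OC)(C1CCCCC1)C1CCCCC1)([c:1]1[nH]c(cc1)C(NCOC)=O)[c:4]1cccs1`. The step is an aryl transfer from boron to palladium (a transmetalation). The left side is a cationic palladium centre attached through O5 to a boronate whose B2 carries three oxygens and a thienyl ring. The pyrrolyl ring on Pd3 bears an amide side chain with a methoxymethyl group on its nitrogen. C4 already touches Pd3 at the start, though the drawing shows no bond between the two. P6 belongs to dimethoxybiphenylyl dicyclohexylphosphine. The source of energies and structures is OrbMol v2 (a neural network potential). C4 leaves B2 for Pd3. The right side therefore pairs the two heteroaryl rings on Pd3 and leaves B2 with its three oxygens alone. Only this step of the coupling was computed, starting from the bound boronate.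

Seeing only the drawing, the forecaster took the start as a positive palladium centre holding a negative boronate through O5, with C4 already leaning on Pd3 opposite P6 and the small ring of Pd3, O5, B2 and C4 preorganised. Little reorganisation seemed necessary, as the bulky phosphine stayed put, C1 remained opposite O5 and the methoxy arene had only to adjust slightly. The electron-rich thienyl ring offered a nucleophilic ipso carbon, and the forecaster pictured C4 passing from a loose contact to a true sigma bond as B2 relaxed from tetrahedral to planar. The main costs it saw were a weakened site opposite phosphorus and strain in the small ring, and together these suggested a low barrier. Because the contact existed from the start, it placed the saddle fairly early to central, with the forming bond already near its final length and the breaking bond only partly stretched. The loss of gas-phase charge separation and the gain of a strong metal-aryl bond argued for a clearly downhill step, tempered by the weak oxygen donor holding neutral boric acid and by the crowding of two aryl groups side by side.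

The calculation begins with the two bonds of the exchange. Pd3-C4 is 2.33 Å in the first minimum, 2.15 Å in the transition state and 2.05 Å in the second minimum. For the forming bond at the saddle point the forecast was 2.25 Å, 0.10 Å too long. C4-B2 is 1.66 Å in the first minimum and 2.04 Å at the transition state. The guess for the breaking bond at the saddle point, 1.90 Å, came out 0.14 Å too short. The geometry around the metal comes next. Around Pd3, C4 faces P6 and O5 faces C1 at the transition state. Pd3-O5 moves from 2.14 Å in the first minimum to 2.16 Å at the saddle point. Pd3-C1 keeps the value 1.97 Å from start to end. The boron centre is followed through its oxygens. B2-O5 measures 1.46 Å at the transition state, against 1.53 Å in the first minimum and 1.40 Å in the second minimum. At the saddle point the total of the angles between the oxygens at B2 comes to 344°; it is 330° in the first minimum and 360° in the second minimum. The potential imitates ωB97M-V/def2-TZVPD. The energies belong to the same three points. Counting starts at the starting minimum, with gas-phase electronic energy, unless noted. The path crosses a saddle point 9.2 kcal/mol above the start in electronic energy. The path began from a single initial conformer. On the barrier in electronic energy the forecaster said 9.0 kcal/mol, which is 0.2 kcal/mol too low. Thermal corrections give 8.0 kcal/mol as the free energy of activation at 298 K (Grimme's treatment of low modes). The profile also contains a barrier of 8.0 kcal/mol in electronic energy for the way back. The last verdict concerns the overall energy of the step. The second minimum sits 1.2 kcal/mol above the first in electronic energy. In free energy at 298 K, the end minus the start is -0.6 kcal/mol. On end minus start in electronic energy the forecaster offered -17.0 kcal/mol, which is 18.2 kcal/mol too low.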